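Three bonds are drawn as changing in `Fc1cc(F)cc([C:5]#[CH:8])c1.C1CO[BH:2]O1>>Fc1cc(F)cc([C:5](=[CH2:8])[B:2]2OCCO2)c1`: C5-B2 and C8-H2 form, and B2-H2 breaks. As drawn, from left to right, this step is a hydroboration of an alkyne by a free monomeric borane, boron and hydrogen adding to one side over four centres. The alkyne `[CH:8]#[C:5]c1cc(F)cc(F)c1` is a terminal one. Its inner carbon, C5, is joined by the triple bond to C8 and by a single bond to a benzene ring, and C8, the end of the chain, carries one hydrogen. The benzene ring bears two fluorine atoms, each meta to the ring carbon that holds the alkyne, with one ring carbon between the two fluorine-bearing carbons. The borane `[BH:2]1OCCO1` is a five-membered ring of B2, two oxygen atoms and two methylene carbons: B2 is bonded to both oxygen atoms, and the two methylene groups link those oxygen atoms to each other. B2 also bears H2, the hydrogen that is handed to C8. Neither molecule carries a formal charge anywhere. In the product `[CH2:8]=[C:5]([B:2]1OCCO1)c1cc(F)cc(F)c1`, C5 bears the fluorinated aryl ring, the boron ring through the new C5-B2 bond, and a double bond to C8 where the alkyne had a triple bond. C8 is now a methylene end holding the former H2 and its original hydrogen, and B2 is bonded to C5 in place of H2. Geometries from B3LYP-D3(BJ)/def2-SVP; on them electronic energies in the gas phase, barriers from the separated molecules. 30.7 kcal/mol at B3LYP-D3(BJ)/def2-SVP, 36.8 kcal/mol at B3LYP-D3(BJ)/def2-TZVP: this step's barrier moves by +6.1 kcal/mol between the two. The moves of 126 steps computed alike in its class have the median +4.9 kcal/mol; eight of ten moves range from +3.5 kcal/mol to +6.2 kcal/mol: this step lies inside that span. For a next step computed alike expect the barrier at B3LYP-D3(BJ)/def2-TZVP within 1.4 kcal/mol of its barrier at B3LYP-D3(BJ)/def2-SVP plus the class's median: in the class itself that held for eight of ten or more of the steps. Taken as it is, this step's barrier at B3LYP-D3(BJ)/def2-SVP misses the one at B3LYP-D3(BJ)/def2-TZVP by 6.1 kcal/mol; with the median added it reads 35.6 kcal/mol and misses by 1.2 kcal/mol: within the allowance. This step does not belong to the 126 steps counted.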